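How high is the barrier of this step? I begin with the drawing, and I take my time over it.

`C[C@@H]1[C@H](OC(=O)c2ccccc2)OC(=O)[C@@]1(C)[C:3](C)=[O:4].[RuH2:6]<-1<-2(<-[C-]#[O+])<-[P](C)(CC[NH:5]1CC[P]2(C)C)C>>C[C@@H]1[C@H](OC(=O)c2ccccc2)OC(=O)[C@@]1(C)[C@@H:3](C)[O-:4].[RuH+:6]<-1<-2(<-[C-]#[O+])<-[P](CC[NH:5]1CC[P]2(C)C)(C)C`

What happens here is the shift of a hydride from a pincer complex of ruthenium to a carbonyl group, as far as the ion pair. I look at the metal first. Ru6 bears H6 and a further hydride. What else does it hold? In the starting complex Ru6 bears carbon monoxide and an amine pincer with two dimethylphosphino arms. Both energies and geometries were computed with OrbMol v2, a neural network potential. The pincer nitrogen is N5, and it carries H5. Now I turn to the other partner. C3 is the carbon of a methyl ketone, with O4 on it, and it sits on a quaternary ring carbon. That ring holds an ester link and bears a benzoate group and a methyl group. Which bonds are at stake? As the drawing has it, C3-H6 forms, and Ru6-H6 breaks. The two molecules lie together as one complex at the start.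

The forecaster saw the structures, the type of step, the method and a remark on the start, and no number. The forecaster read H6 and the other hydride as lying opposite each other on the metal, and it reasoned that each pushed hard on the other, leaving H6 loosely held and rich in electrons. It judged that the strongly donating phosphino arms added to that push, that the carbon monoxide only partly offset it, and that the saddle point came fairly early. It reasoned that C3 was crowded by its quaternary neighbour, though the compact groups on phosphorus left room for the approach. It expected an outer-sphere path in which H5 stayed on N5 and steadied the charge building on O4 through a hydrogen bond. The forecaster judged the charge separation costly in the gas phase, yet it reasoned that attraction between the ions recovered much of that cost and that a new carbon-hydrogen bond replaced a weak metal-hydride bond. It therefore judged the step mildly uphill, with a saddle point roughly central to slightly early.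

Now I open the calculation. OrbMol v2 aims to copy ωB97M-V/def2-TZVPD, and a small network taught at this level on like steps corrected its electronic energies. The electronic energies contain no zero-point energy, and a hydrogen moves in this step. Barriers are counted from the starting minimum, as gas-phase electronic energy. The computation shows a barrier of 6.9 kcal/mol. Just one starting conformer and arrangement of the partners was followed. For the barrier the guess was 12.0 kcal/mol, 5.1 kcal/mol too high. Where does the step end? Counted from the start, the final form is 2.4 kcal/mol higher. For end minus start the guess stood at 5.0 kcal/mol, 2.6 kcal/mol too high. That leaves 4.5 kcal/mol for the reverse step.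

How far has H6 travelled at the saddle point? C3-H6 is 1.62 Å at the transition state. On C3-H6 at the saddle the forecaster gave 1.58 Å, which is 0.04 Å too short. Ru6-H6 comes to 1.79 Å in the transition structure. The guess for Ru6-H6 at the saddle, 1.84 Å, came out 0.05 Å too long. The angle Ru6-H6-C3 is 146° at the transition state. What is H5 doing meanwhile? O4···H5 is 1.74 Å at the saddle point. At the transition state N5-H5 comes to 1.03 Å. At the saddle point the angle N5-H5-O4 comes to 161°. I check the remaining contacts. O4-C3 comes to 1.25 Å at the transition state. Ru6-N5 is 2.18 Å in the transition state. What do I find in the second minimum? At the end H5 is still on N5 and holds O4, and the two ions lie together as a pair. The drawing omits it, but at the end H6 is still held by Ru6 as well. No bond lengths are given for the start and the end, as too few were checked. The earlier and later steps of the cycle were left out.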